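The labelled reactant, `CC[C@H:2]1[C:4](=O)[CH:5]=[C:6]1C`, is a cyclobutenone with a four-membered carbon ring. C4 is the carbonyl carbon of the ring, and its two ring neighbours are C2 and C5. C2 is a saturated carbon that bears the ethyl group and one hydrogen, and it is the one stereocentre of the molecule as drawn. C5 bears one hydrogen and is joined by the ring double bond to C6, which bears the methyl group and closes the ring through its bond to C2. The two alkyl groups stand on neighbouring ring atoms, C2 and C6, and the carbonyl group stands between C2 and C5.

The step as drawn is `CC[C@H:2]1[C:4](=O)[CH:5]=[C:6]1C>>CC/[CH:2]=[C:6](/C)[CH:5]=[C:4]=O`. Across the arrow the atoms stay the same and the connections differ: reactant and product are isomers, and the product has no ring. C4-C2 breaks; it is the bond between the carbonyl carbon and the ethyl-bearing carbon. No bond forms between atoms that were apart. The three remaining ring bonds stay on as a chain from C2 through C6 and C5 to C4, and the bonding along that chain shifts. C6-C2 rises to a double bond, which turns the ethyl-bearing carbon into an alkene carbon and removes the stereocentre. C5-C6 drops to a single bond. C4-C5 rises to a double bond, and C4, still carrying its oxygen, is now the carbon of a ketene group. The product is a vinylketene, drawn with the ethyl group and the methyl group trans across the new carbon-carbon double bond. The hydrogens on C2 and C5 stay on their carbons.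

Each number in a solvent rests on single points at the gas-phase geometries, in electronic energy at B3LYP-D3(BJ)/def2-SVP, and is set against the gas phase; the barrier is counted from the minimum at the reactant end of the path; up to 0.5 kcal/mol counts as about the same. The calculation gives a barrier of 29.2 kcal/mol in the gas phase for this ring opening. The conductor-like model raises the barrier by 2.1 kcal/mol in acetonitrile and raises it by 1.1 kcal/mol in toluene. SMD raises the barrier by 2.3 kcal/mol in acetonitrile and raises it by 1.3 kcal/mol in toluene. Which of the two continuum models is used, the conductor-like one or SMD, moves the barrier by no more than 0.5 kcal/mol for either solvent. Charges are IAO charges. The labelled atoms are the ring carbons as drawn, C2, C4, C5 and C6, and at them C4-C2 breaks, C4-C5 and C6-C2 rise to double bonds, and C5-C6 drops to a single bond. Signs aside, the labelled atoms bear 0.18 e more charge at the transition state than at the reactant end of the path. Of every 100 steps computed alike whose labelled atoms bear over 0.10 e more charge, signs aside, at the transition state, acetonitrile in the conductor-like model lowers the barrier in 64, leaves it about the same in 20 and raises it in 16: this step is one of the 16 with the higher barrier; in SMD acetonitrile raises this step's barrier.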